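`COC(=O)C[N+:7](=[CH2:3])[O-:9].NC(=O)[CH:6]=[CH2:1]`

What does the group on N7 do to the barrier when the nitrone `[CH2:3]=[N+:7]([O-:9])CC(=O)OC`, or its ethyl counterpart `C=[N+]([O-])CC`, adds to `[CH2:1]=[CH:6]C(N)=O`?

Start from the drawn structures. In each nitrone N7 is double-bonded to the methylene end C3 and single-bonded to the oxygen O9; N7 carries the positive formal charge and O9 the negative one. The alkene has an unsubstituted end, C1, and a second carbon, C6, which bears the amide group. C3-C1 and O9-C6 are the new bonds, and they close a ring of five atoms: N7, C3, C1, C6 and O9. The change sits on N7, an atom that gains no new bond and stands next to both C3 and O9. Both groups reach N7 through a methylene carbon, which bears a methyl group in the ethyl member and the ester group in the (methoxycarbonyl)methyl member.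

The forecaster reasoned that the ethyl group would release electrons mildly and make the nitrone a better donor. It reasoned that the ester group would drain density from the nitrone across the saturated carbon and lower its donor orbital. The forecaster concluded that the ethyl member would have the lower barrier by a stated margin.

Now the two barriers. Energies are given in electronic energy at ωB97M-V/def2-TZVP//B3LYP-D3(BJ)/def2-SVP in the gas phase, unless something else is named, and a barrier is counted from the separated molecules. The blind forecast that the ethyl member would have the lower barrier does not hold: the barrier in electronic energy above the separated molecules at ωB97M-V/def2-TZVP//B3LYP-D3(BJ)/def2-SVP in the gas phase for the ethyl member, 6.8 kcal/mol, is higher than that for the (methoxycarbonyl)methyl member, 4.1 kcal/mol. In the calculation, the barrier in electronic energy above the separated molecules at ωB97M-V/def2-TZVP//B3LYP-D3(BJ)/def2-SVP in the gas phase of the (methoxycarbonyl)methyl member lies 2.7 kcal/mol below that of the ethyl member. The blind forecast of 1.5 kcal/mol for the gap by which the ethyl member would lie below the other, both barriers taken in electronic energy above the separated molecules at ωB97M-V/def2-TZVP//B3LYP-D3(BJ)/def2-SVP in the gas phase, came out 4.2 kcal/mol too large.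

Next, the transition states themselves. For what follows, by bond order is meant the Wiberg bond order in the IAO basis, by charge the IAO charge, at B3LYP-D3(BJ)/def2-SVP. The transition state is early in both members. N7 stands between C3 and O9, and the two forming bonds end on those atoms. The bonds to ask about are C3-C1 and O9-C6. At the transition state of the ethyl member, C3-C1 is further along than O9-C6, and at the transition state of the (methoxycarbonyl)methyl member, O9-C6 is less advanced than C3-C1. Progress and charges come next: the two members are about the same in the mean share of their change in bond order that the two forming bonds have made, the charge on C3, the charge on O9, the charge on C1, the charge on C6 and the synchronicity, all at the transition state.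

Where does each step end? The products are `COC(=O)C[N:7]1[CH2:3][CH2:1][C@H:6](C(N)=O)[O:9]1` and `CC[N:7]1[CH2:3][CH2:1][C@@H:6](C(N)=O)[O:9]1`, each with the ring closed and the amide group on C6. In the calculation, the reaction energy in electronic energy between the separate, relaxed molecules of the two sides at ωB97M-V/def2-TZVP//B3LYP-D3(BJ)/def2-SVP in the gas phase for the ethyl member, -37.3 kcal/mol, is higher than that for the (methoxycarbonyl)methyl member, -41.2 kcal/mol.

The optimised structures also yield a second pair of barriers: the barrier in electronic energy above the separated molecules at B3LYP-D3(BJ)/def2-SVP in the gas phase for the (methoxycarbonyl)methyl member, -3.6 kcal/mol, is lower than that for the ethyl member, -0.1 kcal/mol.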